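`CC(C)[CH:1]=[C:7]=O.CC(C)[CH:6]=[O:8]`

Two bonds have to be made, C1-C6 forms and C7-O8 forms, and in the same step C1-C7 drops to a single bond and C6-O8 drops to a single bond. The whole change is `CC(C)[CH:1]=[C:7]=O.CC(C)[CH:6]=[O:8]>>CC(C)[C@@H:1]1[C:7](=O)[O:8][C@H:6]1C(C)C`. The ketene `CC(C)[CH:1]=[C:7]=O` supplies C1 and C7, the aldehyde `CC(C)[CH:6]=[O:8]` supplies C6 and O8, and an isopropyl group stands on C1 and on C6. In the product `CC(C)[C@@H:6]1[O:8][C:7](=O)[C@H:1]1C(C)C`, C1 is bonded to C6 and C7, and O8 is bonded to C6 and C7, so a four-membered ring closes. The saddle point of this step and the minima on both sides were optimised at B3LYP-D3(BJ)/def2-SVP in gas phase. Every other level named below is a single-point calculation on those structures. How high is the barrier at each level? What does going from the geometry's own level to each of the others do to that number? What reaction energy does each level assign to the step? Unless something else is named, an energy here is an electronic energy at B3LYP-D3(BJ)/def2-SVP in the gas phase, and a barrier is counted from the separated molecules.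

The shifts come ahead of the barriers themselves. The opening level shares its functional name with the geometry's level and has a basis set of its own: set against B3LYP-D3(BJ)/def2-SVP, B3LYP/6-31G(d)//B3LYP-D3(BJ)/def2-SVP raises the barrier, counted from the separated molecules, by 3.7 kcal/mol, both in electronic energy in the gas phase (this shift includes the effect of dropping the dispersion correction). Two levels with one functional name and two basis sets stand next. For the first of them, set against B3LYP-D3(BJ)/def2-SVP, M06-2X/6-311+G(d,p)//B3LYP-D3(BJ)/def2-SVP raises the barrier, counted from the separated molecules, by 4.9 kcal/mol, both in electronic energy in the gas phase. For the second, set against B3LYP-D3(BJ)/def2-SVP, M06-2X/def2-TZVP//B3LYP-D3(BJ)/def2-SVP raises the barrier, counted from the separated molecules, by 4.8 kcal/mol, both in electronic energy in the gas phase. The last pair has one basis set and two functional names. In the calculation, set against B3LYP-D3(BJ)/def2-SVP, ωB97M-V/def2-TZVP//B3LYP-D3(BJ)/def2-SVP raises the barrier, counted from the separated molecules, by 3.3 kcal/mol, both in electronic energy in the gas phase. For the other member of the pair, set against B3LYP-D3(BJ)/def2-SVP, ωB97X-D/def2-TZVP//B3LYP-D3(BJ)/def2-SVP raises the barrier, counted from the separated molecules, by 4.6 kcal/mol, both in electronic energy in the gas phase.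

How high, then, is the barrier itself at each of these levels? Taken in the same order and headed by the geometry's own level, the barrier in electronic energy above the separated molecules in the gas phase, always with the saddle point and the minima on both sides as optimised at B3LYP-D3(BJ)/def2-SVP, comes to 18.8 kcal/mol at B3LYP-D3(BJ)/def2-SVP, 22.5 kcal/mol at B3LYP/6-31G(d), 23.7 kcal/mol at M06-2X/6-311+G(d,p), 23.6 kcal/mol at M06-2X/def2-TZVP, 22.2 kcal/mol at ωB97M-V/def2-TZVP and 23.5 kcal/mol at ωB97X-D/def2-TZVP.

Now the reaction energies, in that order of levels once more, again headed by the geometry's own level. The calculation assigns the passage from the ketene and the aldehyde to the ring a -35.5 kcal/mol reaction energy in electronic energy between the separate, relaxed molecules of the two sides at B3LYP-D3(BJ)/def2-SVP in the gas phase. The opening level of the shifts comes next, with a -30.0 kcal/mol reaction energy in electronic energy between the separate, relaxed molecules of the two sides at B3LYP/6-31G(d)//B3LYP-D3(BJ)/def2-SVP in the gas phase. The pair with one functional name begins with a -34.9 kcal/mol reaction energy in electronic energy between the separate, relaxed molecules of the two sides at M06-2X/6-311+G(d,p)//B3LYP-D3(BJ)/def2-SVP in the gas phase. Its second member has a -34.4 kcal/mol reaction energy in electronic energy between the separate, relaxed molecules of the two sides at M06-2X/def2-TZVP//B3LYP-D3(BJ)/def2-SVP in the gas phase. The last pair begins with a -36.2 kcal/mol reaction energy in electronic energy between the separate, relaxed molecules of the two sides at ωB97M-V/def2-TZVP//B3LYP-D3(BJ)/def2-SVP in the gas phase. Its second member closes the series with a -36.0 kcal/mol reaction energy in electronic energy between the separate, relaxed molecules of the two sides at ωB97X-D/def2-TZVP//B3LYP-D3(BJ)/def2-SVP in the gas phase.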